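On seeing `FC(F)(F)/[CH:1]=[CH:4]/[CH:8]=[CH:5]/CCCC[CH:9]=[CH2:2]>>FC(F)(F)[C@@H:1]1[CH2:2][C@@H:9]2CCCC[C@@H:5]2[CH:8]=[CH:4]1`, the forecaster thought that the vinyl group at the end of the chain was unactivated. As drawn, from left to right, this step is an intramolecular Diels-Alder reaction. The forecaster reasoned that the reaction would lean on the trifluoromethyl group to lower the empty orbital of the diene.

What has to change can be read from the drawing. C1 carries the trifluoromethyl group, and a tether of four methylene groups joins C5 to C9. Two bonds form, C1-C2 and C5-C9. C1-C2 joins the outer ends of the two reacting units, and C5-C9 joins their tethered ends. C8-C4 rises to a double bond, while C4-C1, C5-C8 and C9-C2 each drop to a single bond. The product has two fused six-membered rings.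

How long should the two new bonds be at the saddle point? The forecaster reasoned that the trifluoromethyl group would polarize the diene and leave C1 electron-poor, which is probably mistaken, as such a group normally makes the far end, C5, the electron-poorer one. It reasoned that C2 would be the electron-richer end of the vinyl group, and that this supposed pairing would favour fairly good development of C1-C2. The tether was thought to pre-organize C5 and C9, so C5-C9 should be the more advanced of the two. The group on C1 was expected to resist close approach at that end. The forecaster concluded that C5-C9 would come out a little shorter than C1-C2.

How high should the climb be? The forecaster reasoned that an unactivated dienophile would make the reaction pay for its climb. It thought that the tether would reduce the price against a reaction of two separate molecules, with entropy paid in advance.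

What should the saddle point look like? The forecaster pictured both new bonds still well beyond their final lengths and the pi systems only partly rehybridized. It concluded that the transition state would be central.

Now to the calculation. In the saddle point the two rings meet at a reacting carbon-carbon bond. The two atoms on its carbons that lie in neither ring stand on the same side of that bond, so the ring fusion is cis. The level is ωB97M-V/def2-TZVP//B3LYP-D3(BJ)/def2-SVP in the gas phase, the energies are given in enthalpy and a barrier is counted from the reactant at its lowest located minimum, unless something else is named. The structure carries a single imaginary frequency of 483i cm-1. Of the stretching of the two forming bonds in the imaginary mode, C5-C9 makes up 49%, and of the stretching of the two forming bonds in the imaginary mode, C1-C2 makes up 51%.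

How high is the climb? One set of structures, the saddle point and the minima on both sides as optimised at B3LYP-D3(BJ)/def2-SVP, gives a barrier in enthalpy above the reactant at its lowest located minimum in the gas phase of 21.7 kcal/mol at B3LYP-D3(BJ)/def2-SVP, 26.0 kcal/mol at B3LYP-D3(BJ)/def2-TZVP, 23.7 kcal/mol at M06-2X/6-31G(d), 29.5 kcal/mol at ωB97X-D/def2-TZVP and 27.9 kcal/mol at ωB97M-V/def2-TZVP. The blind forecast of 26.0 kcal/mol for the barrier in enthalpy above the reactant at its lowest located minimum at ωB97M-V/def2-TZVP//B3LYP-D3(BJ)/def2-SVP in the gas phase came out 1.9 kcal/mol too low, which counts as a hit. The step as a whole carries a -42.0 kcal/mol reaction energy in enthalpy between the reactant and the product, each at its lowest located minimum at ωB97M-V/def2-TZVP//B3LYP-D3(BJ)/def2-SVP in the gas phase.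

What of the two new bonds? The tethered one is C5-C9 measuring 2.35 Å at the transition state. The forecast of 2.20 Å for C5-C9 came out 0.15 Å too short, which counts as a hit. The outer one is C1-C2 measuring 2.18 Å. The forecast of 2.26 Å for C1-C2 came out 0.08 Å too long, which counts as a hit. C1-C2 at the transition state, 2.18 Å, is shorter than C5-C9, 2.35 Å. The forecast that C5-C9 would be the shorter and more advanced of the two does not hold. The finished bonds come out as C5-C9 measuring 1.55 Å at the product end of the path and C1-C2 measuring 1.53 Å.

How far have the bonds come at the saddle point? Bond orders are Wiberg bond orders in the IAO basis and charges are IAO charges, at B3LYP-D3(BJ)/def2-SVP. The calculation has C5-C9 with a bond order of 0.32 at the transition state and C1-C2 with a bond order of 0.39. The chain of the diene has C8-C4 with a bond order of 1.39, C5-C8 with a bond order of 1.50 and C4-C1 with a bond order of 1.45. The vinyl group has C9-C2 with a bond order of 1.52. C5-C9 stands at 33% of its change in bond order, and C1-C2 stands at 39% of its change in bond order. Along the path the bonds change in one stage. On average the two forming bonds stand at 36% of their change in bond order at the transition state. The blind forecast that the transition state would be central does not hold: this is an early transition state.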